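Let us start with what stands on the board. The diene `[CH2:7]=[CH:5]/[CH:6]=[CH:1]\C` carries a methyl group on C1, and its other end, C7, is a plain methylene carbon. The dienophile `[CH2:4]=[CH:8]C=O` has its formyl group on C8, and C4 is a methylene end. Two bonds form, C7-C4 and C1-C8. C5-C6 rises to a double bond. C7-C5 drops to a single bond, C6-C1 drops to a single bond, and C4-C8 drops to a single bond. The product `C[C@H]1C=CCC[C@H]1C=O` is a cyclohexene with methyl and formyl on neighbouring ring carbons. At the saddle point the reacting atoms form a ring of six atoms, on the exo path with the formyl group s-cis to the C4-C8 double bond.

What would one say with no computer at hand? The forecaster reasoned that the formyl group pulls electron density out of the alkene and that the methyl group pushes density into the diene. It reasoned that the two partners should therefore be well paired. The forecaster argued that the cis methyl group on C1 would sit close to the incoming partner and would cost energy. The forecaster thought that the exo approach would forgo a stabilising contact between carbonyl and diene, so it expected a climb somewhat above that of the unsubstituted diene with the same dienophile. For the energy of reaction, the forecaster reasoned that two pi bonds would be traded for two sigma bonds in a relaxed ring, so it expected a strongly exothermic step.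

Now we need energies, and a convention: what follows is electronic energy at ωB97M-V/def2-TZVP on geometries from B3LYP-D3(BJ)/def2-SVP in the gas phase wherever nothing else is named, with each barrier counted from the separated molecules. For the saddle point we write down a barrier in electronic energy above the separated molecules at ωB97M-V/def2-TZVP//B3LYP-D3(BJ)/def2-SVP in the gas phase that comes to 22.9 kcal/mol. The blind forecast of 20.5 kcal/mol for the barrier in electronic energy above the separated molecules at ωB97M-V/def2-TZVP//B3LYP-D3(BJ)/def2-SVP in the gas phase lies 2.4 kcal/mol under the calculated value. Across the whole step we get a reaction energy in electronic energy between the separate, relaxed molecules of the two sides at ωB97M-V/def2-TZVP//B3LYP-D3(BJ)/def2-SVP in the gas phase that comes to -44.1 kcal/mol. On that side of the ledger, the blind forecast of -40.0 kcal/mol for the reaction energy in electronic energy between the separate, relaxed molecules of the two sides at ωB97M-V/def2-TZVP//B3LYP-D3(BJ)/def2-SVP in the gas phase lies 4.1 kcal/mol over the calculated value.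

That was one way of quoting this saddle point. Keeping the structures fixed, on the geometries optimised at B3LYP-D3(BJ)/def2-SVP, the saddle point's and those of the minima on both sides, the barrier in electronic energy above the separated molecules in the gas phase comes to 14.5 kcal/mol at B3LYP-D3(BJ)/def2-SVP, 21.4 kcal/mol at M06-2X/def2-TZVP, 18.7 kcal/mol at ωB97X-D/def2-SVP, 22.4 kcal/mol at ωB97X-D/def2-TZVP and 22.9 kcal/mol at ωB97M-V/def2-TZVP. Seen as steps away from the geometry's own level, going from B3LYP-D3(BJ)/def2-SVP to ωB97X-D/def2-SVP//B3LYP-D3(BJ)/def2-SVP, in electronic energy in the gas phase, raises the barrier, counted from the separated molecules, by 4.2 kcal/mol. With the other functional, going from B3LYP-D3(BJ)/def2-SVP to M06-2X/def2-TZVP//B3LYP-D3(BJ)/def2-SVP, in electronic energy in the gas phase, raises the barrier, counted from the separated molecules, by 6.8 kcal/mol. Then, going from B3LYP-D3(BJ)/def2-SVP to ωB97X-D/def2-TZVP//B3LYP-D3(BJ)/def2-SVP, in electronic energy in the gas phase, raises the barrier, counted from the separated molecules, by 7.9 kcal/mol. Finally we change the medium: going from the gas phase to a conductor-like polarizable continuum model of toluene at B3LYP-D3(BJ)/def2-SVP, in electronic energy, moves the barrier, counted from the separated molecules, by 0.4 kcal/mol, which counts as about the same. For the second continuum, going from the gas phase to a conductor-like polarizable continuum model of acetonitrile at B3LYP-D3(BJ)/def2-SVP, in electronic energy, moves the barrier, counted from the separated molecules, by 0.6 kcal/mol, which counts as about the same.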